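We have a small reaction on the board, and we read it slowly: `Cl[Si:1]Cl.C[SiH:3](C)c1ccccc1F>>C[Si:3](C)(c1ccccc1F)[SiH:1](Cl)Cl`. On the left, Si1 carries two chlorine atoms and nothing else. Its partner is built around Si3, which carries two methyl groups, a benzene ring and H3. The ring has a fluorine on the carbon next to the one bonded to Si3. On the right, Si1 carries both chlorine atoms, Si3 and the former H3, four neighbours in all. Si3 keeps its two methyl groups and its ring, and has Si1 where H3 stood on the left. Three bonds are in play. Si1-Si3 forms. Si1-H3 forms. Si3-H3 breaks. H3 is the one atom that moves from one silicon to the other, from Si3 to Si1.

The step drawn here, read from left to right, is an insertion of a silylene into the Si-H bond of a hydrosilane.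

From the calculation we want three things: where the transition state lies, how high the barrier is, and what position the transition state takes between the two ends of the path. Numbers are coming now, and two conventions go with them. To begin with, here the level is B3LYP-D3(BJ)/def2-SVP in the gas phase, energies are told in electronic energy and a barrier is measured from the complex of the two partners, save where something else is named. Also, the bond orders are of Wiberg's kind, in the IAO basis.

We walk along the path from the reactant end. Put a finger on H3 and on its two neighbours in the changing bonds, Si1 and Si3. The point at 2% of the stretch of the path in which the bonds change has an electronic energy at B3LYP-D3(BJ)/def2-SVP in the gas phase of 7.4 kcal/mol above the complex of the two partners, with 2.99 Å for Si1-Si3 (bond order 0.13), 1.82 Å for Si1-H3 (0.29), 1.52 Å for Si3-H3 (0.64).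

We keep our eyes on these three atoms and move on to the question of place. Where does the transition state lie? The transition state comes at 66% of the stretch of the path in which the bonds change.

How high is the barrier? The calculation gives a 24.8 kcal/mol barrier at B3LYP-D3(BJ)/def2-SVP in the gas phase, in electronic energy, above the complex of the two partners. Right beside that number goes a 20.4 kcal/mol barrier at ωB97M-V/def2-TZVP//B3LYP-D3(BJ)/def2-SVP in the gas phase, in electronic energy, above the complex of the two partners.

Is this transition state early, late or somewhere between? Early or late is judged here by the bond orders: on average the three forming and breaking bonds have come 60% of their way at the transition state (early under 40%, late over 60%), which makes it central; the place on the way, in per cent of the stretch, is a second measure. Along the path the bonds change in one stage.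

Back to the atoms Si1, Si3 and H3, now on the other side of the transition state. The point at 98% of the stretch of the path in which the bonds change has an electronic energy at B3LYP-D3(BJ)/def2-SVP in the gas phase of 11.9 kcal/mol above the complex of the two partners, with 2.35 Å for Si1-Si3 (bond order 0.83), 1.53 Å for Si1-H3 (0.86), 2.36 Å for Si3-H3 (0.04).

From the point at 98% of that stretch the energy has 36.7 kcal/mol yet to fall to the minimum at the product end of the path. For the step as a whole, the calculation finds a reaction energy of -24.8 kcal/mol at B3LYP-D3(BJ)/def2-SVP in the gas phase, in electronic energy, between the minima at the two ends of the path.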